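Question: for the addition of `CC(C)(C)[N:2]=[N+:7]=[N-:1]` to `[CH2:4]=[CH:8]C(N)=O`, how high is the barrier at each of several levels of theory when the structures are kept as optimised at one of them?

The bonds change within a ring of five reacting atoms at the saddle point: N2, N7, N1, C4 and C8. The labelled reaction is `CC(C)(C)[N:2]=[N+:7]=[N-:1].NC(=O)[CH:8]=[CH2:4]>>CC(C)(C)[N:2]1[N:7]=[N:1][CH2:4][C@@H:8]1C(N)=O`. In the azide `CC(C)(C)[N:2]=[N+:7]=[N-:1]`, N2 carries the tert-butyl group, N7 is the middle nitrogen with the formal positive charge, and N1 is the terminal nitrogen with the formal negative charge. In the alkene `NC(=O)[CH:8]=[CH2:4]`, C8 carries the amide group and C4 is the methylene end. Two bonds form: N2-C8 is a new bond, and N1-C4 is a new bond. C8-C4 drops to a single bond, and N2-N7 drops to a single bond. The product `CC(C)(C)[N:2]1[N:7]=[N:1][CH2:4][C@@H:8]1C(N)=O` thus holds the amide group on the carbon next to the nitrogen that bears the tert-butyl group. In the saddle point located for this step, the amide carbonyl group is s-trans to the reacting C8-C4 double bond.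

The saddle point and the minima on both sides were optimised at B3LYP-D3(BJ)/def2-SVP in the gas phase; each other level is a single point on these structures. What is open now is this. How high is the barrier at the level of the geometries? What does each other level give for it? What does each give for the reaction energy? By how much does each barrier differ from that of the geometries' own level?

One convention comes before any energy: barriers are counted from the separated molecules; unless something else is named they are given in electronic energy, in the gas phase, at B3LYP-D3(BJ)/def2-SVP.

For the barriers, with the saddle point and the minima on both sides kept as optimised at B3LYP-D3(BJ)/def2-SVP, the barrier in electronic energy above the separated molecules in the gas phase comes to 11.6 kcal/mol at B3LYP-D3(BJ)/def2-SVP, 14.4 kcal/mol at M06-2X/6-31G(d), 17.6 kcal/mol at ωB97M-V/def2-TZVP, 16.7 kcal/mol at ωB97X-D/6-311+G(d,p) and 19.3 kcal/mol at ωB97X-D/def2-TZVP.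

The reaction energies are taken in the same order of levels. The calculation finds a reaction energy in electronic energy between the separate, relaxed molecules of the two sides at B3LYP-D3(BJ)/def2-SVP in the gas phase that comes to -28.0 kcal/mol. The next level yields a reaction energy in electronic energy between the separate, relaxed molecules of the two sides at M06-2X/6-31G(d)//B3LYP-D3(BJ)/def2-SVP in the gas phase that comes to -35.7 kcal/mol. Then comes a reaction energy in electronic energy between the separate, relaxed molecules of the two sides at ωB97M-V/def2-TZVP//B3LYP-D3(BJ)/def2-SVP in the gas phase that comes to -31.0 kcal/mol. The fourth entry is a reaction energy in electronic energy between the separate, relaxed molecules of the two sides at ωB97X-D/6-311+G(d,p)//B3LYP-D3(BJ)/def2-SVP in the gas phase that comes to -31.9 kcal/mol. The fifth is a reaction energy in electronic energy between the separate, relaxed molecules of the two sides at ωB97X-D/def2-TZVP//B3LYP-D3(BJ)/def2-SVP in the gas phase that comes to -28.7 kcal/mol.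

Now the shifts against the level of the geometries, again in that order. Going from B3LYP-D3(BJ)/def2-SVP to M06-2X/6-31G(d)//B3LYP-D3(BJ)/def2-SVP, in electronic energy in the gas phase, raises the barrier, counted from the separated molecules, by 2.8 kcal/mol. Going from B3LYP-D3(BJ)/def2-SVP to ωB97M-V/def2-TZVP//B3LYP-D3(BJ)/def2-SVP, in electronic energy in the gas phase, raises the barrier, counted from the separated molecules, by 6.0 kcal/mol. Going from B3LYP-D3(BJ)/def2-SVP to ωB97X-D/6-311+G(d,p)//B3LYP-D3(BJ)/def2-SVP, in electronic energy in the gas phase, raises the barrier, counted from the separated molecules, by 5.2 kcal/mol. Going from B3LYP-D3(BJ)/def2-SVP to ωB97X-D/def2-TZVP//B3LYP-D3(BJ)/def2-SVP, in electronic energy in the gas phase, raises the barrier, counted from the separated molecules, by 7.7 kcal/mol.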